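`COC(=O)Cc1cc[n:8][c:5]([N:4]=[N+:1]=[N-:6])c1`

Bonds to make and break, by label. N8-N6 forms: the pyridine ring nitrogen N8 gets the terminal azide nitrogen N6 as a new neighbour. No drawn bond breaks in this step. C5-N4 gains double-bond character: it is the single bond from ring carbon to azido group in the reactant, and in the product it lies inside the new ring. N1-N6 links the same two atoms on both sides of the arrow. The whole step, labelled: `COC(=O)Cc1cc[n:8][c:5]([N:4]=[N+:1]=[N-:6])c1>>COC(=O)Cc1cc[n:8]2[c:5](c1)[n:4][n:1][n:6]2`.

The reactant is `COC(=O)Cc1ccnc(N=[N+]=[N-])c1`, with labels `COC(=O)Cc1cc[n:8][c:5]([N:4]=[N+:1]=[N-:6])c1`. It has one six-membered ring, a pyridine with a single ring nitrogen. N8 is that nitrogen, and C5 is the ring carbon right next to it. C5 carries the azido group, a straight-drawn chain N4, N1, N6, with a formal plus on N1 and a formal minus on N6. Read from the ring, the atoms run N8, C5, N4, N1, N6, so joining the two ends of that run closes a ring.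

Neighbours next. The other ring neighbour of N8 is a carbon bearing hydrogen, and so is the other ring neighbour of C5. The one substituent besides the azido group stands on the ring carbon opposite N8: a methylene that links the ring to a methyl ester group. Two hydrogen-bearing ring carbons separate that position from N8 on one side; on the other side, one hydrogen-bearing carbon separates it from C5.

The product is `COC(=O)Cc1ccn2nnnc2c1`, with labels `COC(=O)Cc1cc[n:8]2[c:5](c1)[n:4][n:1][n:6]2`. It is a fused bicycle: a five-membered ring of four nitrogens and one carbon shares an edge with a six-membered ring. N8 and C5 are the two shared atoms, and N8 now has three ring bonds. The drawing carries formal charges nowhere. The methylene and its ester group stay on the same ring carbon, now in the six-membered ring of the bicycle.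

As drawn, this reaction is an azide-tetrazole ring closure; a card of that class is counted over 57 such reactions that we have computed ourselves, each with a path that joins its two ends; all of them start from a 2-azidopyridine with a group at position 4. Energies are electronic energies at ωB97M-V/def2-TZVP//B3LYP-D3(BJ)/def2-SVP in the gas phase; a barrier counts from the minimum at the reactant end of the path. The card's barriers have a median of 20.1 kcal/mol; eight of ten lie between 19.7 kcal/mol and 20.4 kcal/mol. With each member left out in turn, the median of the others misses its barrier by 0.2 kcal/mol on the mean and comes within two kcal/mol for 100% of them. For this reaction the estimate, the median of the other members, is 20.1 kcal/mol. Its calculated barrier is 19.8 kcal/mol. Among the card's barriers this one lies at the lower edge of the span that holds eight of ten. The estimate came out 0.3 kcal/mol too high, a miss about as large as the card's mean error of 0.2 kcal/mol. At the saddle point, N8-N6: between 1.97 Å and 1.99 Å in eight of ten of the card's reactions, 1.98 Å by the card's estimate, 1.99 Å in the calculation. The saddle point is early, judged by how far the bond changes have come.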